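`C[C:6]#[N+:3][CH2-:8].O=[N+]([O-])[C:2]1=[CH:9]CCC1`

What stays the same in both reactions is the ring partner, `O=[N+]([O-])[C:2]1=[CH:9]CCC1`: a cyclopentene with a nitro group on C2 and a hydrogen on C9, the other alkene carbon. The second partner is a chain of three atoms, C6, N3 and C8, with a methylene end at C8. Here is the methyl case in full: `C[C:6]#[N+:3][CH2-:8].O=[N+]([O-])[C:2]1=[CH:9]CCC1>>C[C:6]1=[N:3][CH2:8][C@H:9]2CCC[C@@:2]12[N+](=O)[O-]`. Two bonds form, C6-C2 and C8-C9, and C2-C9 drops to a single bond. The product has a new ring fused onto the old one, with C6 and N3 joined by a double bond.

The change sits on C6 and nowhere else. The methyl member uses `[CH2-:8][N+:3]#[C:6]C`, the hydrogen member `[CH:6]#[N+:3][CH2-:8]`. The group stands directly on a carbon that gains a bond. How high is the barrier with each group? How does the charge look at C6, and at C8, the other end of the chain? Do the two new bonds still change evenly?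

Barrier first. Unless something else is named, an energy here is an electronic energy at ωB97M-V/def2-TZVP on geometries from B3LYP-D3(BJ)/def2-SVP in the gas phase and a barrier is counted from the separated molecules. Now the swap on C6: going from the hydrogen member to the methyl member lowers the barrier in electronic energy above the separated molecules at ωB97M-V/def2-TZVP//B3LYP-D3(BJ)/def2-SVP in the gas phase by 3.5 kcal/mol, from 2.2 kcal/mol to -1.3 kcal/mol.

Next, the transition states. Bond orders are Wiberg bond orders in the IAO basis and charges are IAO charges, at B3LYP-D3(BJ)/def2-SVP. The calculation finds that the transition state is early in both members. Across the pair, the two members are about the same in the mean share of their change in bond order that the two forming bonds have made, the charge on C2 and the charge on C9, all at the transition state.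

Now for what differs. Start with C6-C2, the new bond at the carbon carrying the group. At C6 itself, the charge on C6 at the transition state of the methyl member, 0.10 e, is more positive than that at the transition state of the hydrogen member, -0.10 e. Then comes C8-C9, at the methylene end of the chain. At C8, the charge on C8 at the transition state of the methyl member, -0.29 e, is more negative than that at the transition state of the hydrogen member, -0.23 e. How evenly do the two new bonds change? In the computed structures, the synchronicity at the transition state of the hydrogen member, 0.82, is larger than that at the transition state of the methyl member, 0.68. Where does the step end? The reaction energy in electronic energy between the separate, relaxed molecules of the two sides at ωB97M-V/def2-TZVP//B3LYP-D3(BJ)/def2-SVP in the gas phase for the hydrogen member, -77.4 kcal/mol, is higher than that for the methyl member, -80.2 kcal/mol.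

Does the charge on C8 go along with the barrier in this pair?

In this pair the lower barrier in electronic energy above the separated molecules at ωB97M-V/def2-TZVP//B3LYP-D3(BJ)/def2-SVP in the gas phase goes with the more negative charge on C8 at the transition state.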